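In `O=c1o[cH:2][cH:1][cH:7][cH:4]1.CC/[CH:6]=[CH:9]/C=O>>CC[C@H:6]1[C@H:2]2OC(=O)[C@H:4]([CH:7]=[CH:1]2)[C@@H:9]1C=O`, two bonds have to be made, C4-C9 and C2-C6, and none has to be broken. As drawn, from left to right, this step is a Diels-Alder reaction of a 2-pyrone with an alkene. The lactone partner is a six-membered ring of five carbons and one oxygen: the ring oxygen stands between C2 and the carbonyl carbon, and that carbonyl carbon is also bonded to C4. Its four remaining ring carbons run C2, C1, C7, C4, each bearing one hydrogen, with double bonds drawn at C1-C2 and C4-C7. The other partner is an open-chain aldehyde with a trans double bond C9-C6: C9 bears the formyl group and C6 bears an ethyl group. Across the step, C1-C2, C4-C7 and C9-C6 each drop to a single bond, and C7-C1 rises to a double bond. New in the product is a six-membered carbocycle of C2, C1, C7, C4, C9 and C6, with the lactone bridge linking C2 and C4; C6 now bears its ethyl group beside C2, and C9 its formyl group beside C4. Electronic energies in the gas phase, barriers from the separated molecules; both levels on geometries from B3LYP-D3(BJ)/def2-SVP. 14.4 kcal/mol at B3LYP-D3(BJ)/def2-SVP, 19.0 kcal/mol at B3LYP-D3(BJ)/def2-TZVP: this step's barrier moves by +4.6 kcal/mol between the two. Its class, 180 steps computed alike, has a median of +4.8 kcal/mol for that change, with eight of ten from +4.0 kcal/mol to +6.1 kcal/mol: this step lies inside that span. In eight of ten or more of these steps the class's median, added to the barrier at B3LYP-D3(BJ)/def2-SVP, gave the barrier at B3LYP-D3(BJ)/def2-TZVP to within 1.3 kcal/mol: on a next step of the class computed alike allow for that much. Left as it stands, this step's 14.4 kcal/mol at B3LYP-D3(BJ)/def2-SVP lies 4.6 kcal/mol from its barrier at B3LYP-D3(BJ)/def2-TZVP; the sum with the median, 19.2 kcal/mol, is 0.2 kcal/mol off, within the allowance. None of the 180 steps counted is this step.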